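In `CC(=O)[N-:6][N+:7](C)=[CH2:9].COC(=O)O[CH:1]=[CH2:5]>>COC(=O)O[C@H:1]1[CH2:9][N:7](C)[N:6](C(C)=O)[CH2:5]1`, an acetyl group sits on N6 and a methyl group on N7, and C9 is a methylene end joined to N7 by a double bond; on the alkene, C1 bears a methoxycarbonyloxy group through its oxygen, and C5 is a methylene end. As drawn, from left to right, this step is a 1,3-dipolar cycloaddition of an azomethine imine to an alkene. The azomethine imine `[CH2:9]=[N+:7](C)[N-:6]C(C)=O` carries the formal negative charge on N6 and the formal positive charge on N7. The alkene `[CH2:5]=[CH:1]OC(=O)OC` supplies C1 and C5. Two bonds form: C9-C1 joins the methylene end of the azomethine imine to the oxygen-bearing alkene carbon, and N6-C5 joins the acetyl-bearing nitrogen to the methylene end of the alkene. C9-N7 drops to a single bond, and C1-C5 drops to a single bond. The product `COC(=O)O[C@H:1]1[CH2:9][N:7](C)[N:6](C(C)=O)[CH2:5]1` has no formal charges. Its five-membered ring runs through C1, C9, N7, N6 and C5, and C1 is drawn with a defined configuration. The zero of every barrier is the separated molecules; the structures are the gas-phase ones throughout, and a solvent model is laid on them in single-point calculations; the barriers told here are electronic energies, all at B3LYP-D3(BJ)/def2-SVP. The barrier of this step is 7.2 kcal/mol in the gas phase, 9.2 kcal/mol in a conductor-like polarizable continuum model of acetonitrile: the change of medium shifts the barrier by +2.0 kcal/mol. Looking at all 221 counted steps of this class, the median of the shifts is +3.0 kcal/mol, and +1.4 kcal/mol to +5.1 kcal/mol is the span of eight in ten; this step is one of the counted; it lies within that span. When a further step of the class is taken up, the class's rule gives that step's barrier in the conductor-like model of acetonitrile as the one in the gas phase plus 3.0 kcal/mol; the margin that goes with the estimate is 2.1 kcal/mol, the farthest that the span runs from its median; the margin is as wide as the shift scatters in the class and says nothing of a model's accuracy; the margin of this class is larger than half of its median shift (2.1 kcal/mol against 3.0 kcal/mol): in eight of ten counted steps the barrier shifts the same way, by +1.4 kcal/mol at one end and +5.1 kcal/mol at the other. Carried out on this step, the rule gives 7.2 kcal/mol plus 3.0 kcal/mol, that is 10.2 kcal/mol, and the calculation in the conductor-like model of acetonitrile has 9.2 kcal/mol, and that leaves 1.0 kcal/mol, inside the margin; had nothing been added, 2.0 kcal/mol would lie between the two. This step's numbers are for its exo transition state.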